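How far apart do the two reaction energies of this step lie, and what can I carry over to a further step?

Begin with the ring of atoms in which the bonds change: five atoms, three from one molecule and two from the other, in the step `[N-:5]=[N+:3]=[O:6].C[C:4](C1CCCC1)=[CH2:1]>>C[C@:4]1(C2CCCC2)[N:5]=[N:3][O:6][CH2:1]1`. The step drawn here, read from left to right, is a 1,3-dipolar cycloaddition of nitrous oxide to an alkene. On the left stands `[N-:5]=[N+:3]=[O:6]`, nitrous oxide, an open chain of three atoms with N3 in the middle, N5 at one end and O6 at the other. As drawn, N3 carries a positive formal charge and N5 a negative one. Beside it stands the alkene, `[CH2:1]=[C:4](C)C1CCCC1`. Its double bond joins C1, a methylene end with two hydrogens, to C4, which bears a methyl group and a cyclopentyl ring. On the right stands `C[C@@:4]1(C2CCCC2)[CH2:1][O:6][N:3]=[N:5]1`, one molecule, whose ring runs from C4 through N5, N3, O6 and C1 back to C4. Two bonds are new on this side. O6-C1 forms between the oxygen end of the chain and the methylene end of the alkene, and N5-C4 forms between the nitrogen end and the substituted carbon. No link between atoms is lost outright: C1-C4 drops to a single bond, and O6-N3 drops to a single bond. In the product C4 is a stereocentre, drawn as one enantiomer, and the formal charges on N3 and N5 are gone.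

A reaction energy here is the product side's energy less the reactant side's, taken between the separate, relaxed molecules of the two sides; in this class two molecules become one; energies, geometries and harmonic frequencies alike come from B3LYP-D3(BJ)/def2-SVP, gas phase; 298.15 K, every species an ideal gas at 1 atm. A correction of +15.8 kcal/mol leads from this step's reaction energy of -9.5 kcal/mol in electronic energy to 6.3 kcal/mol in free energy. Two molecules end as one, so free motion has turned into vibration: the entropy term alone comes to +13.7 kcal/mol; the rest of the correction, +2.1 kcal/mol, is zero-point energy and thermal enthalpy. For the 22,021 computed steps of whatever class in which two molecules become one, the largest with 28 non-hydrogen atoms, the median of the corrections is +18.1 kcal/mol and four in five fall between +16.1 kcal/mol and +19.7 kcal/mol; a step of an unknown class can go by this: add 18.1 kcal/mol to its electronic reaction energy, give or take 2.0 kcal/mol. That count is mostly of cycloadditions, though, and a whole class of any kind can lie outside its margin, often at about 15 kcal/mol. In this class by itself 152 steps are counted: a median correction of +14.3 kcal/mol, with four in five from +13.6 kcal/mol to +15.3 kcal/mol; this step lies over that range. With the class known, add 14.3 kcal/mol to a further step's electronic reaction energy to get the one in free energy, with a margin of 1.0 kcal/mol, that range's farthest reach from its median; such a margin covers the correction alone and says nothing of how accurate either reaction energy is. Here the rule by the count of molecules yields 8.6 kcal/mol and the calculation 6.3 kcal/mol: a gap of 2.3 kcal/mol, outside that rule's margin of 2.0 kcal/mol. By the class's median, -9.5 kcal/mol plus 14.3 kcal/mol, the estimate for this step is 4.8 kcal/mol: a gap of 1.5 kcal/mol to the computed 6.3 kcal/mol, outside the class's margin of 1.0 kcal/mol; on this step the class's rule is the closer of the two.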